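Two groups sit on the reacting atoms of this step as drawn, `O=[c:5]1[o:4][n:2][c:8](-[c:3]2cccc(Cl)c2)[o:1]1>>O=[C:5]=[O:4].Clc1ccc[c:3]([N:2]=[C:8]=[O:1])c1`: an oxygen outside the ring, doubly bonded to C5, and a chlorophenyl group on C8. The reactant, `O=[c:5]1[o:4][n:2][c:8](-[c:3]2cccc(Cl)c2)[o:1]1`, is a five-membered ring that runs C5, O4, N2, C8, O1 and closes through the bond from O1 back to C5. C5 therefore stands between the two ring oxygens, O4 and O1, and carries the unlabelled oxygen as well. N2 stands between O4 and C8 and bears no substituent of its own. C8 stands between N2 and O1 and holds the chlorophenyl group through C3. That six-membered carbon ring is attached at C3, the two ring carbons next to C3 each carry a hydrogen, and the chlorine stands in the meta position relative to C3.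

The step drawn here, read from left to right, is a loss of carbon dioxide from a dioxazolone to an isocyanate (the Lossen type).

Two molecules come out of the one ring. One is carbon dioxide, `O=[C:5]=[O:4]`, built from C5, O4 and the unlabelled oxygen. The other is `Clc1ccc[c:3]([N:2]=[C:8]=[O:1])c1`, in which the chain runs from C3 through N2 and C8 to O1, and the chlorophenyl group now stands on nitrogen. Three bonds break in this step and one forms. C3-C8 breaks, so the chlorophenyl group parts from the carbon that held it in the reactant. C3-N2 forms, so the same group is attached to the neighbouring ring atom, N2. N2-O4 breaks and C5-O1 breaks, and these two breaks open the ring at two places, which separates the fragment of C5 and O4 from the fragment of N2, C8 and O1. O4-C5 rises to a double bond, which gives C5 a double bond to each of its two oxygens. C8-O1 rises to a double bond as well, and N2 and C8 remain bonded to each other, which gives the isocyanate chain of the second product. The chlorine and its carbon take no part: within the chlorophenyl group, the only atom whose bonds change is C3.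

Counted from the minimum at the reactant end of the path, the energies are electronic, at B3LYP-D3(BJ)/def2-SVP in the gas phase; how far a bond has come is measured by the share made of its change in Wiberg bond order from end to end of the path. This step's barrier is 42.4 kcal/mol and its reaction energy -46.4 kcal/mol. At the saddle point C3-N2 measures 2.15 Å (bond order 0.16), C3-C8 measures 1.53 Å (bond order 0.84), N2-O4 measures 1.92 Å (bond order 0.35) and C5-O1 measures 2.15 Å (bond order 0.19). The 255 steps of its class, computed alike, have a median of 45% for how far the four forming and breaking bonds have come at the saddle point, and eight of ten lie between 44% and 46%; here it is 45% on the mean: this step lies at that median. Halved at the median of their reaction energies, -46.1 kcal/mol, these steps show a median of 45% at the saddle points of the more downhill half and of 45% in the other half: within a point of each other: in this class the two halves do not part; this step is of the more downhill half. Three classes computed alike, in the order of their median reaction energies, each with that median and with the median of how far the bonds have come at its saddle points: this step's class, 255 steps: -46.1 kcal/mol, 45%; a loss of carbon dioxide from a beta-lactone ([2+2] cycloreversion to an alkene), 170 steps: -14.9 kcal/mol, 59%; a [2+2] cycloreversion of a cyclobutanone to a ketene and an alkene, 35 steps: +22.7 kcal/mol, 52%. In this step's class the bonds have come within one point of the class's median in eight of ten or more of the steps: so much to allow for on a next step of the class.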